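As drawn, the dipole `CC(=O)[N-:6][N+:9](C)=[CH2:3]` carries its reacting atoms in a row of three. The methylene carbon C3 is doubly bonded to N9, which holds a methyl group and the formal positive charge. N9 is joined to N6, which holds the formal negative charge and an acetyl group. The partner `COC(=O)[CH:4]=[CH2:5]` has the methyl ester group on C4, while C5 is an unsubstituted methylene end. In the product `COC(=O)[C@H:4]1[CH2:3][N:9](C)[N:6](C(C)=O)[CH2:5]1` C3-C4 forms and N6-C5 forms, and a five-membered ring with two adjacent nitrogen atoms results. C3-N9 drops to a single bond, and C4-C5 drops to a single bond. The transition state treated is the endo one, with the acrylate s-cis.

The forecaster reasoned that the acetyl group would dampen the nucleophilic character of N6. It therefore expected a climb above that of an unacylated dipole, but it thought that dipoles of this kind should still react readily with an acrylate. For the reaction energy, the forecaster argued that two pi bonds would be traded for two sigma bonds. It also expected the new ring to cost next to nothing and the charge separation of the dipole to vanish, so that the step should release a great deal of energy.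

A convention is needed at this point: barriers are counted from the separated molecules; unless something else is named they are given in electronic energy, in the gas phase, at ωB97M-V/def2-TZVP//B3LYP-D3(BJ)/def2-SVP. For this saddle point the calculation gives a barrier in electronic energy above the separated molecules at ωB97M-V/def2-TZVP//B3LYP-D3(BJ)/def2-SVP in the gas phase that comes to 4.6 kcal/mol. On the height of the climb, the blind forecast of 10.0 kcal/mol for the barrier in electronic energy above the separated molecules at ωB97M-V/def2-TZVP//B3LYP-D3(BJ)/def2-SVP in the gas phase came out 5.4 kcal/mol too high. Across the whole step the two sides are separated by a reaction energy of -48.6 kcal/mol in electronic energy between the separate, relaxed molecules of the two sides at ωB97M-V/def2-TZVP//B3LYP-D3(BJ)/def2-SVP in the gas phase. The blind forecast of -40.0 kcal/mol for the reaction energy in electronic energy between the separate, relaxed molecules of the two sides at ωB97M-V/def2-TZVP//B3LYP-D3(BJ)/def2-SVP in the gas phase came out 8.6 kcal/mol too high.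

The same saddle point can be quoted in other kinds of energy. With vibrations at their lowest level included, one obtains a barrier in electronic energy with zero-point energy above the separated molecules at ωB97M-V/def2-TZVP//B3LYP-D3(BJ)/def2-SVP in the gas phase that comes to 6.2 kcal/mol. The thermal step beyond that yields a barrier in enthalpy above the separated molecules at ωB97M-V/def2-TZVP//B3LYP-D3(BJ)/def2-SVP in the gas phase that comes to 5.6 kcal/mol. The free energy of activation is the difference in free energy between the transition state and the chosen starting point, with thermal and entropic contributions of both included. Here it appears as a barrier in free energy (harmonic, 1 atm) above the separated molecules at ωB97M-V/def2-TZVP//B3LYP-D3(BJ)/def2-SVP in the gas phase that comes to 19.6 kcal/mol. Treating the low modes differently leads to a barrier in free energy (low modes after Grimme, 1 atm) above the separated molecules at ωB97M-V/def2-TZVP//B3LYP-D3(BJ)/def2-SVP in the gas phase that comes to 20.0 kcal/mol. Changing the standard state of the harmonic value leaves a barrier in free energy (harmonic, 1 M) above the separated molecules at ωB97M-V/def2-TZVP//B3LYP-D3(BJ)/def2-SVP in the gas phase that comes to 17.7 kcal/mol.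

There remains the starting point of the count. The two partners form a complex ahead of the saddle point, and from that zero the optimised structures yield a barrier in electronic energy above the complex of the two partners at ωB97M-V/def2-TZVP//B3LYP-D3(BJ)/def2-SVP in the gas phase that comes to 6.3 kcal/mol. The corresponding free-energy entry is a barrier in free energy (harmonic, 1 atm) above the complex of the two partners at ωB97M-V/def2-TZVP//B3LYP-D3(BJ)/def2-SVP in the gas phase that comes to 9.9 kcal/mol.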